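Student: How much does the barrier of this step differ from one level of theory to another?

Tutor: Start with the step as drawn: `CC(=O)/[CH:1]=[N+:6](/C)[O-:4].FC(F)(F)[C:2]#[N:5]>>CC(=O)[C@@H:1]1[N:6](C)[O:4][C:2](C(F)(F)F)=[N:5]1`. Look at the groups on the reacting atoms. C1 carries a hydrogen and an acetyl group, and it is double-bonded to N6. N6 bears a methyl group and O4, with a positive formal charge on N6 and a negative one on O4. In the other molecule, C2 carries a trifluoromethyl group and is triple-bonded to N5.

The step drawn here, read from left to right, is a 1,3-dipolar cycloaddition of a nitrone to a cyano group.

Two bonds form, C1-N5 and O4-C2, so a ring of five atoms closes in the product: C1, N6, O4, C2 and N5. C1-N6 drops to a single bond, and N5-C2 is drawn as a double bond in the product. At the saddle point the reacting atoms form a ring of five atoms, and the carbonyl group on C1 is s-trans, with its oxygen on the side of its bond to C1 away from the double bond C1-N6.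

The saddle point and the minima on both sides were optimised at B3LYP-D3(BJ)/def2-SVP, in gas phase. Every other level here is a single point on those geometries. Two questions are open. How high is the barrier at the level of the geometries? And what does each other level give for the barrier and for the reaction energy?

For what comes now, the level is B3LYP-D3(BJ)/def2-SVP in the gas phase, the energies are given in electronic energy and a barrier is counted from the separated molecules, unless something else is named. The calculation gives the step a 6.8 kcal/mol barrier above the separated molecules, in electronic energy at B3LYP-D3(BJ)/def2-SVP in the gas phase. The step also carries a reaction energy of -27.1 kcal/mol between the separate, relaxed molecules of the two sides, in electronic energy at B3LYP-D3(BJ)/def2-SVP in the gas phase.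

Now the other levels, one name at a time. Two of them open with the same name as the level of the geometries. The first of these returns a 13.1 kcal/mol barrier above the separated molecules, in electronic energy at B3LYP/6-31G(d)//B3LYP-D3(BJ)/def2-SVP in the gas phase. For the whole step it has a reaction energy of -22.0 kcal/mol between the separate, relaxed molecules of the two sides, in electronic energy at B3LYP/6-31G(d)//B3LYP-D3(BJ)/def2-SVP in the gas phase. Set against B3LYP-D3(BJ)/def2-SVP, B3LYP/6-31G(d)//B3LYP-D3(BJ)/def2-SVP raises the barrier, counted from the separated molecules, by 6.3 kcal/mol; both barriers are in electronic energy in the gas phase.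

What of the second, which keeps the whole name of the geometry level and takes another basis set? Here the step shows an 11.3 kcal/mol barrier above the separated molecules, in electronic energy at B3LYP-D3(BJ)/def2-TZVP//B3LYP-D3(BJ)/def2-SVP in the gas phase. Alongside it stands a reaction energy of -21.4 kcal/mol between the separate, relaxed molecules of the two sides, in electronic energy at B3LYP-D3(BJ)/def2-TZVP//B3LYP-D3(BJ)/def2-SVP in the gas phase. Set against B3LYP-D3(BJ)/def2-SVP, B3LYP-D3(BJ)/def2-TZVP//B3LYP-D3(BJ)/def2-SVP raises the barrier, counted from the separated molecules, by 4.5 kcal/mol; both barriers are in electronic energy in the gas phase.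

A different name comes next. The step comes out with an 8.4 kcal/mol barrier above the separated molecules, in electronic energy at PBE0-D3(BJ)/def2-TZVP//B3LYP-D3(BJ)/def2-SVP in the gas phase. With it comes a reaction energy of -30.6 kcal/mol between the separate, relaxed molecules of the two sides, in electronic energy at PBE0-D3(BJ)/def2-TZVP//B3LYP-D3(BJ)/def2-SVP in the gas phase. Set against B3LYP-D3(BJ)/def2-SVP, PBE0-D3(BJ)/def2-TZVP//B3LYP-D3(BJ)/def2-SVP raises the barrier, counted from the separated molecules, by 1.6 kcal/mol; both barriers are in electronic energy in the gas phase.

The last two levels share one name and differ in basis set. Taking the first of them, the step has a 7.4 kcal/mol barrier above the separated molecules, in electronic energy at M06-2X/6-311+G(d,p)//B3LYP-D3(BJ)/def2-SVP in the gas phase. Its counterpart for the whole step is a reaction energy of -30.8 kcal/mol between the separate, relaxed molecules of the two sides, in electronic energy at M06-2X/6-311+G(d,p)//B3LYP-D3(BJ)/def2-SVP in the gas phase. Set against B3LYP-D3(BJ)/def2-SVP, M06-2X/6-311+G(d,p)//B3LYP-D3(BJ)/def2-SVP moves the barrier, counted from the separated molecules, by 0.6 kcal/mol: the two values count as about the same; both barriers are in electronic energy in the gas phase.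

The final single point yields a 9.3 kcal/mol barrier above the separated molecules, in electronic energy at M06-2X/def2-TZVP//B3LYP-D3(BJ)/def2-SVP in the gas phase. Beside it stands a reaction energy of -29.4 kcal/mol between the separate, relaxed molecules of the two sides, in electronic energy at M06-2X/def2-TZVP//B3LYP-D3(BJ)/def2-SVP in the gas phase. Set against B3LYP-D3(BJ)/def2-SVP, M06-2X/def2-TZVP//B3LYP-D3(BJ)/def2-SVP raises the barrier, counted from the separated molecules, by 2.5 kcal/mol; both barriers are in electronic energy in the gas phase.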